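`C=[C:3]([O:9][C:6](=C)C)[NH2:8]`

Which of the bonds C6-N8, C6-O9, C3-N8 and C3-O9 are made, broken or changed in `C=[C:3]([O:9][C:6](=C)C)[NH2:8]>>C=[C:6](C)[NH2:8].C=[C:3]=[O:9]`? A class here gathers steps in which the same bonds change; in this step a carbon-nitrogen bond forms, a carbon-nitrogen bond breaks, a carbon-oxygen bond breaks and a carbon-oxygen single bond becomes a double bond; its fellow members are steps that start from one molecule, from two public data sets, recomputed here. Of a structure only the changing bonds, and which of them have an atom in common, decide on membership; 10 non-hydrogen atoms is the largest member's size.

What is the starting molecule? It is an ether in which O9 bridges two alkene carbons, C3 and C6. C3 carries a methylene end through its double bond and also the amino group through N8. C6 carries a methylene end through its double bond and also a methyl group.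

What happens to the amino group? C3-N8 breaks and C6-N8 forms, which hands N8 from C3 to C6. At the saddle point the reacting atoms C3, O9, C6 and N8 form a ring of four atoms.

What happens at the oxygen? C6-O9 breaks, and C3-O9 rises to a double bond.

What comes out? One molecule gives two. In the enamine `C=[C:6](C)[NH2:8]`, C6 bears the amino group, its methylene end and its methyl group. In the ketene `C=[C:3]=[O:9]`, C3 stands between two double bonds, one to O9 and one to its methylene end.

The geometries come from B3LYP-D3(BJ)/def2-SVP; the barriers, electronic energies in the gas phase, count from the minimum at the reactant end of the path. The barrier of this step: 59.8 kcal/mol at M06-2X/def2-TZVP; 56.7 kcal/mol at ωB97M-V/def2-TZVP; the move, -3.1 kcal/mol. Eight of ten of the 128 steps of its class computed alike show a move between -3.8 kcal/mol and -1.5 kcal/mol, with a median of -2.5 kcal/mol: this step lies inside that span. What to allow for on a next step of this class computed alike: 1.3 kcal/mol around the barrier at M06-2X/def2-TZVP with the class's median added, as in eight of ten or more of these steps. With nothing added this step's barriers at M06-2X/def2-TZVP and at ωB97M-V/def2-TZVP lie 3.1 kcal/mol apart; the sum with the median, 57.3 kcal/mol, is 0.6 kcal/mol off, within the allowance. This step is one of the 128 steps counted.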